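`[N-:9]=[N+:1]=[N-:6].C1CC[CH:4]([Br:2])CC1`

Two bonds carry this step. N9-C4 forms and C4-Br2 breaks. I write the partners down and check that against the drawing.

The first partner is `[N-:9]=[N+:1]=[N-:6]`. It is a chain of three nitrogen atoms. N1 stands in the middle with a formal positive charge. N9 and N6 are the ends, and each bears a formal negative charge. The second partner is `C1CC[CH:4]([Br:2])CC1`. It is a ring of six carbon atoms, and one ring carbon holds the bromine. That carbon is C4. It also holds one hydrogen and two ring neighbours.

Now the products. In `C1CC[CH:4]([N:9]=[N+:1]=[N-:6])CC1` the chain is attached to the ring through N9, at the very carbon that held the bromine. The chain itself stays intact. The bromine leaves as `[Br-:2]`, with the negative charge on it. The count of charges is in order: one net negative charge on each side of the arrow.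

I have three questions. Do the two bonds at C4 change at one time or in sequence? Where on the path does the saddle point lie? How high is it?

I fix the conventions once, then I walk. For the energies, the level is B3LYP-D3(BJ)/ma-def2-SVP (with p functions on hydrogen) in a conductor-like polarizable continuum model of acetonitrile and the energies are given in electronic energy, unless something else is named; a barrier is counted from the complex of the two partners; the geometries were optimised in that medium too. For the bonds, the bond orders are of Wiberg's kind, in the IAO basis.

I start near the reactant end of the stretch. There I look at C4 and its two partners, the nitrogen on one side and the bromine on the other. How long is each contact, and how much bond does each one hold? In the calculation, at 26% of the stretch of the path in which the bonds change the electronic energy at B3LYP-D3(BJ)/ma-def2-SVP (with p functions on hydrogen) in a conductor-like polarizable continuum model of acetonitrile is 14.2 kcal/mol above the complex of the two partners, with N9-C4 at 2.83 Å (bond order 0.05), C4-Br2 at 2.44 Å (0.64).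

I keep my eye on the same three atoms and move on toward the top. Where is the top? On this path the transition state comes at 46% of the stretch of the path in which the bonds change.

That settles the place, and the height is next. The computed climb comes out as a barrier of 17.0 kcal/mol in electronic energy above the complex of the two partners at B3LYP-D3(BJ)/ma-def2-SVP (with p functions on hydrogen) in a conductor-like polarizable continuum model of acetonitrile. On the same geometries the second method gives a barrier of 22.2 kcal/mol in electronic energy above the complex of the two partners at ωB97M-V/def2-TZVP//B3LYP-D3(BJ)/ma-def2-SVP (with p functions on hydrogen) in a conductor-like polarizable continuum model of acetonitrile.

Now I go past the top, toward the product end. The thing to check is again C4. What is left of the bond to bromine there? How much of the bond to nitrogen is in place? On the product side, at 74% of the stretch of the path in which the bonds change the electronic energy at B3LYP-D3(BJ)/ma-def2-SVP (with p functions on hydrogen) in a conductor-like polarizable continuum model of acetonitrile is 8.7 kcal/mol above the complex of the two partners, with N9-C4 at 2.08 Å (bond order 0.47), C4-Br2 at 2.95 Å (0.08).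

One question is still open, the sequence of the two bonds. I want one marker for each bond to place them on a common scale. For the bond to bromine, C4-Br2 reaches half of its change at 41% of the stretch of the path in which the bonds change. For the bond to nitrogen, N9-C4 reaches half of its change at 73% of that stretch. As for the sequence, along the path N9-C4 lags behind C4-Br2.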